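What has to be known at the outset is what the drawing holds: `[H]/N=[C:5]1/CC[CH:1]1[NH:9][C:8](=O)O>>[H]/N=[C:5](/CC/[CH:1]=[N:9]\[H])[C:8](=O)O`. The forecaster thought at once of a four-membered ring that would open while a carboxyl carbon migrated from nitrogen to carbon.

The drawing allows some plain bookkeeping. The four-membered ring holds C5 and C1 side by side, and two methylene carbons complete it. C5 carries the imine nitrogen, C1 carries N9, and N9 carries C8, the carbon of the carboxyl group. Across the step the ring bond C5-C1 breaks, C8-N9 breaks, a new bond C8-C5 forms, and C1-N9 rises to a double bond. C8 leaves N9 for C5, so the product has no ring.

What would such a shift cost, and what would its saddle point look like? The forecaster reasoned that the electron pair left on C1 would be taken up in the new double bond to N9. It reasoned that N9 would then release the carboxyl group toward C5. The forecaster pictured a cyclic array of atoms with two sigma bonds partly broken and one partly made. The forecaster argued that orbital alignment would be poor, since C8 had to reach across from N9 to C5 while the ring was still largely intact. The forecaster concluded that the barrier would carry the cost of that alignment. The forecaster expected three bond changes at once to put the transition state near the middle of the path. It expected the ring bond to be stretched at that point and the forming bond C8-C5 to be still long.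

The geometry of the saddle point needs settling. Start with the ring bond, which the calculation takes from a C5-C1 distance of 1.53 Å at the reactant end of the path to a C5-C1 distance of 2.11 Å at the transition state. The forecast of 2.15 Å for C5-C1 came out 0.04 Å too long, which counts as a hit.

The new bond is the other question, and the computed path has a C8-C5 distance of 1.52 Å at the product end of the path and a C8-C5 distance of 1.87 Å at the transition state. The forecast of 2.05 Å for C8-C5 came out 0.18 Å too long. C5-C1 at the transition state, 2.11 Å, is longer than C8-C5, 1.87 Å.

What of the bond that C8 must give up? For C8-N9 the path has a C8-N9 distance of 1.37 Å at the reactant end of the path and a C8-N9 distance of 1.57 Å at the transition state.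

How far has each bond come? That takes a measure beyond length. The bond orders are of Wiberg's kind, in the IAO basis and the charges are IAO charges, at B3LYP-D3(BJ)/def2-SVP. On that scale the saddle point carries a bond order of 0.51 for C8-C5 at the transition state, a bond order of 0.23 for C5-C1 and a bond order of 0.72 for C8-N9. The double bond in the making shows a bond order of 1.26 for C1-N9. C8-C5 stands at 54% of its change in bond order, C5-C1 stands at 76% of its change in bond order, and C8-N9 stands at 38% of its change in bond order.

And the sequence? Along the path C5-C1 changes before C8-N9, and along the path the bonds change in one stage.

Where, then, does the saddle point stand on the path? On average the three forming and breaking bonds stand at 56% of their change in bond order at the transition state. The blind forecast that the transition state would be central holds: the transition state is central.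

One question remains: how high does this saddle point stand? Unless something else is named, an energy here is an electronic energy at ωB97M-V/def2-TZVP on geometries from B3LYP-D3(BJ)/def2-SVP in the gas phase, and a barrier is counted from the minimum at the reactant end of the path. Here the calculation gives a barrier in electronic energy above the minimum at the reactant end of the path at ωB97M-V/def2-TZVP//B3LYP-D3(BJ)/def2-SVP in the gas phase that comes to 89.1 kcal/mol. The blind forecast of 45.0 kcal/mol for the barrier in electronic energy above the minimum at the reactant end of the path at ωB97M-V/def2-TZVP//B3LYP-D3(BJ)/def2-SVP in the gas phase came out 44.1 kcal/mol too low.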